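Student: In `C=[C:1]([CH2:7]C)[C:2](C)(C)[CH:5]=O>>C=[C:1]=[C:2](C)C.C[CH2:7][CH:5]=O`, which bonds change, and how high is the hill between the two sides?

Look at what sits on the reacting atoms in `C=[C:1]([CH2:7]C)[C:2](C)(C)[CH:5]=O`. C1 is an alkene carbon that carries a terminal methylene group, the ethyl carbon C7 and the quaternary carbon C2. C2 bears two methyl groups and the aldehyde carbon C5. On the product side stand `C=[C:1]=[C:2](C)C` and `C[CH2:7][CH:5]=O`. Comparing the pictures, C2-C5 breaks, C7-C1 breaks, and C7-C5 forms, while C2-C1 rises to a double bond. The four reacting atoms C1, C2, C5 and C7 form a ring of four atoms at the transition state.

What would one expect from the drawing alone? The forecaster reasoned that a four-centre rearrangement of a closed-shell molecule is electronically unfavourable. It reasoned that two carbon-carbon single bonds are given up for one new single bond and one pi bond of the allene, so the barrier should be very high. The forecaster thought the two methyl groups on C2 and the methylene group on C1 would stabilise positive or radical character growing at C2. On that ground it expected C2-C5 to be the bond further along at the saddle point, with the aldehyde carbon largely detached. The forecaster pictured C7-C5 as still long and weak, since the ethyl carbon would have to swing over from C1 to C5.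

The energies are electronic energies at B3LYP-D3/TZVP in the gas phase, each side as the set optimised it, each molecule on its own: the energies and the saddle point come from the RGD1 data set, which assigned the saddle point to this reaction with a trained classifier and reports no path followed from it at a DFT level. Ours are the bond orders (Wiberg, IAO basis) and the IAO charges, at B3LYP-D3(BJ)/def2-SVP on the set's geometries.

The optimised saddle point has lengths of 1.92 Å for C7-C5 and 1.70 Å for C2-C5 and 2.38 Å for C7-C1 at the transition state. For the forming bond, the forecast of 2.40 Å for C7-C5 was 0.48 Å too long. The forecast of 2.25 Å for C2-C5 was 0.55 Å too long. How far has each bond come? In bond orders the ring shows C7-C5 with a bond order of 0.56, C2-C5 with a bond order of 0.67 and C7-C1 with a bond order of 0.24. The fourth edge of the ring is C2-C1 with a bond order of 1.19. As shares of the change, C7-C1 has made 77% of its change in bond order. Between the two bonds at C5, the forecast that C2-C5 would be further along than C7-C5 at the transition state does not hold: C7-C5 is further along than C2-C5 at the transition state; by the shares of their change, 55% for C7-C5 and 30% for C2-C5. Over the whole ring, on average the three forming and breaking bonds stand at 54% of their change in bond order, and the saddle point is central.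

Now the energies. The calculation finds a barrier of 96.5 kcal/mol above the reactant. On this height, the blind forecast of 65.0 kcal/mol for the barrier was 31.5 kcal/mol too low. Setting the two sides against each other yields a reaction energy of 26.2 kcal/mol. For the way back there is a reverse barrier above the separate products that comes to 70.3 kcal/mol.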